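`O=[N+]([O-])/[CH:5]=[CH:7]/[CH:8]=[CH2:4].c1cncc(C[CH:1]=[O:9])c1`

One group separates the two reactions: C5, a terminal carbon of the diene, carries a nitro group in one member and a hydrogen in its place in the other, and nothing else is changed. The nitro member joins `C=C/C=C/[N+](=O)[O-]` to the aldehyde `O=CCc1cccnc1`, drawn with labels as `O=[N+]([O-])/[CH:5]=[CH:7]/[CH:8]=[CH2:4].c1cncc(C[CH:1]=[O:9])c1>>O=[N+]([O-])[C@@H:5]1[CH:7]=[CH:8][CH2:4][O:9][C@H:1]1Cc1cccnc1`. The hydrogen member joins `C=CC=C` to the same aldehyde, drawn as `[CH2:5]=[CH:7][CH:8]=[CH2:4].c1cncc(C[CH:1]=[O:9])c1>>c1cncc(C[C@H:1]2[CH2:5][CH:7]=[CH:8][CH2:4][O:9]2)c1`. In each, two bonds form: C5-C1 joins one end of the diene to the carbonyl carbon, and C4-O9 joins the opposite end to the carbonyl oxygen. C1-O9 drops to a single bond, C5-C7 and C8-C4 drop to single bonds, and C7-C8 rises to a double bond. The product ring has six atoms: C5, C7, C8, C4, O9 and C1. The varied group stands directly on an atom that gains a bond, C5, while C4, the carbon end of the other new bond, lies three bonds away along the chain.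

What does this one change do to the barrier? At the transition state, how long is each new bond in each member, and what charge sits on the reacting atoms? Where does the step end?

On the energies, unless the sentence names something else, read every energy as electronic energy at ωB97M-V/def2-TZVP on geometries from B3LYP-D3(BJ)/def2-SVP in the gas phase and every barrier as measured from the separated molecules. In the calculation, from the hydrogen member to the nitro member the barrier in electronic energy above the separated molecules at ωB97M-V/def2-TZVP//B3LYP-D3(BJ)/def2-SVP in the gas phase goes down by 3.2 kcal/mol, from 24.5 kcal/mol to 21.3 kcal/mol.

Each member's transition state has the reacting atoms in a ring of six atoms, and its shape is exo. The inquiry starts with the new bond on the carbon that carries the group. The optimised structures show that C5-C1 at the transition state of the hydrogen member, 2.05 Å, is shorter than that bond at the transition state of the nitro member, 2.15 Å. Turning to the bond at the oxygen, C4-O9 at the transition state of the hydrogen member, 2.05 Å, is longer than that bond at the transition state of the nitro member, 1.94 Å. How evenly do the two new bonds of the nitro member change? For this and for the charges, the charges are IAO charges and the bond orders are of Wiberg's kind, in the IAO basis, at B3LYP-D3(BJ)/def2-SVP. In the calculation, C4-O9 and C5-C1 are about equally far along at the transition state of the nitro member, and the transition state is central in both members.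

The charges on the reacting atoms set the two members side by side. At the carbon bearing the group, the charge on C5 at the transition state of the nitro member, -0.13 e, is more positive than that at the transition state of the hydrogen member, -0.29 e. On the oxygen, the charge on O9 at the transition state of the nitro member, -0.41 e, is more positive than that at the transition state of the hydrogen member, -0.45 e, and on the carbon that bonds to it, the charge on C4 at the transition state of the nitro member, -0.09 e, is more positive than that at the transition state of the hydrogen member, -0.12 e. At the carbonyl carbon, the charge on C1 at the transition state of the hydrogen member, 0.16 e, and that at the transition state of the nitro member, 0.18 e, are about the same.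

The step ends in the closed ring, and for that end point the reaction energy in electronic energy between the separate, relaxed molecules of the two sides at ωB97M-V/def2-TZVP//B3LYP-D3(BJ)/def2-SVP in the gas phase for the hydrogen member, -28.8 kcal/mol, and that for the nitro member, -28.9 kcal/mol, are about the same.

Does the C4-O9 distance at the transition state go along with the barrier here?

In this pair the lower barrier in electronic energy above the separated molecules at ωB97M-V/def2-TZVP//B3LYP-D3(BJ)/def2-SVP in the gas phase goes with the shorter C4-O9 distance at the transition state.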